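`C1[C@H]2C[CH2:9][O:7][C@@H]12`

Question: for the loss of dihydrogen from C9 of `C1C[C@@H]2C[C@@H]2O1`, how does a forecast made from the structures alone compare, item by item, with the calculation?

The forecaster could see the drawn reaction, `C1[C@H]2C[CH2:9][O:7][C@@H]12>>C1[C@H]2C[C-:9]=[O+:7][C@@H]12.[H][H]`, the list of bonds that change, and the level and medium asked for. It could see no energy, no distance and no bond order. What the drawing shows is plain enough. C9 is a methylene carbon joined to the ring oxygen O7. It carries H9a and H9b. C9-H9a breaks, C9-H9b breaks, and H9a-H9b forms, so the two hydrogens leave the same carbon as one molecule, `[H][H]`. The other product, `[C-:9]1=[O+:7][C@H]2C[C@H]2C1`, keeps the bicyclic skeleton with its three-membered ring and is drawn with a negative formal charge on C9 and a positive one on O7.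

The forecaster reasoned that such an extrusion should be very costly, since two bonds from carbon to hydrogen are given up for a single new bond. It thought that the oxygen next to C9 would ease the price somewhat through its lone pair, and that the fused small ring should make no appreciable change to the barrier. The forecaster judged that the step would remain strongly endothermic, and it inferred that the transition state should therefore be late. On the geometry, the forecaster argued that one hydrogen should depart toward the other, which would stay fairly close to carbon. It expected one strongly elongated distance, assigned to C9-H9b, and one only moderately stretched, assigned to C9-H9a, an assignment that the forecaster thought arbitrary.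

Now the optimised structures, starting with the bond that was given the smaller stretch. The reactant minimum has C9-H9a measuring 1.10 Å at the reactant end of the path, and the saddle point shows C9-H9a measuring 1.26 Å at the transition state. For this distance, the forecast of 1.20 Å for C9-H9a came out 0.06 Å too short, which counts as a hit. The second hydrogen starts with C9-H9b measuring 1.11 Å at the reactant end of the path, and the same saddle point has C9-H9b measuring 1.85 Å at the transition state. The forecast of 1.65 Å for C9-H9b came out 0.20 Å too short. Between the two hydrogens the calculation finds H9a-H9b measuring 0.97 Å, against H9a-H9b measuring 0.77 Å at the product end of the path. Motion across the saddle point belongs to a single imaginary frequency of 983i cm-1.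

How far have the bonds come? A convention is needed here: by bond order is meant the Wiberg bond order in the IAO basis, by charge the IAO charge, at B3LYP-D3(BJ)/def2-SVP. In these terms C9-H9a has made 41% of its change in bond order at the transition state, C9-H9b has made 50% of its change in bond order, and H9a-H9b has made 39% of its change in bond order. The bond to oxygen is involved as well, with a bond order of 1.25 for C9-O7. On average the three forming and breaking bonds stand at 43% of their change in bond order. As to where the saddle point lies along the path, the blind forecast that the transition state would be late does not hold: the transition state is central.

What remains is the height of the climb. The convention for energies: what follows is electronic energy at ωB97M-V/def2-TZVP on geometries from B3LYP-D3(BJ)/def2-SVP in the gas phase wherever nothing else is named, with each barrier counted from the minimum at the reactant end of the path. The two ends of the path are separated by a 69.5 kcal/mol reaction energy in electronic energy between the minima at the two ends of the path at ωB97M-V/def2-TZVP//B3LYP-D3(BJ)/def2-SVP in the gas phase. The saddle point itself stands at a barrier of 89.1 kcal/mol in electronic energy above the minimum at the reactant end of the path at ωB97M-V/def2-TZVP//B3LYP-D3(BJ)/def2-SVP in the gas phase. Set against that number, the blind forecast of 85.0 kcal/mol for the barrier in electronic energy above the minimum at the reactant end of the path at ωB97M-V/def2-TZVP//B3LYP-D3(BJ)/def2-SVP in the gas phase came out 4.1 kcal/mol too low.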